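Look at the drawing first: `Br/[CH:9]=[CH:2]/[CH:7]=[CH2:6].c1cc(C[CH:4]=[O:3])co1>>Br[C@H:9]1[CH:2]=[CH:7][CH2:6][C@H:4](Cc2ccoc2)[O:3]1`. What sits on the reacting atoms? C9, at one end of the four-carbon chain, carries a bromine atom, and C9-O3 forms at that carbon. At the opposite end, C6 is a plain methylene end. C6-C4 forms there, and C4 is the aldehyde carbon that bears the furylmethyl arm. Two bonds form, and a ring of six atoms closes.

Now the second reaction. You keep the same aldehyde, `O=CCc1ccoc1`, and take `[CH2:6]=[CH:7][CH:2]=[CH2:9]` as the other partner. Its C9 has hydrogen in place of bromine. Call the two reactions the bromo member and the hydrogen member. The change sits on an atom that gains a bond.

What would you expect from the structures alone? The forecaster reasoned that C4 would be the more electrophilic end of the aldehyde. It reasoned that C6-C4 would then run ahead of C9-O3, and that C9 would carry developing positive character. Inductive withdrawal by bromine would count against the bromo member, while its lone pairs and its polarizability should help to spread that charge. The forecaster expected the bromo member to have the lower barrier by a small gap.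

Energies are given in electronic energy at ωB97M-V/def2-TZVP//B3LYP-D3(BJ)/def2-SVP in the gas phase and a barrier is counted from the separated molecules, unless something else is named. On the direction of the effect, the blind forecast that the bromo member would have the lower barrier holds: the barrier in electronic energy above the separated molecules at ωB97M-V/def2-TZVP//B3LYP-D3(BJ)/def2-SVP in the gas phase for the bromo member, 22.9 kcal/mol, is lower than that for the hydrogen member, 25.4 kcal/mol. The blind forecast of 1.5 kcal/mol for the gap by which the bromo member would lie below the other, both barriers taken in electronic energy above the separated molecules at ωB97M-V/def2-TZVP//B3LYP-D3(BJ)/def2-SVP in the gas phase, came out 1.0 kcal/mol too small, which counts as a hit. How far apart do the two members sit, then? The barrier in electronic energy above the separated molecules at ωB97M-V/def2-TZVP//B3LYP-D3(BJ)/def2-SVP in the gas phase of the bromo member lies 2.5 kcal/mol below that of the hydrogen member.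

Now open each transition state and take the bonds one at a time. Start with C9-O3, the bond that forms on the carbon carrying the group. To follow how far it has come, note that bond orders are Wiberg bond orders in the IAO basis, at B3LYP-D3(BJ)/def2-SVP. For this bond, the share of its change in bond order that C9-O3 has made at the transition state of the hydrogen member, 36%, is larger than that at the transition state of the bromo member, 30%.

And C6-C4, at the methylene end? C6-C4 at the transition state of the bromo member, 2.00 Å, is shorter than that bond at the transition state of the hydrogen member, 2.04 Å. What about the two remaining measures? The two members are about the same in the C9-O3 distance and the share of its change in bond order that C6-C4 has made, all at the transition state. Within the bromo member, C6-C4 is further along than C9-O3 at the transition state of the bromo member.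

Where does each step end? The reaction energy in electronic energy between the separate, relaxed molecules of the two sides at ωB97M-V/def2-TZVP//B3LYP-D3(BJ)/def2-SVP in the gas phase for the hydrogen member, -27.7 kcal/mol, is higher than that for the bromo member, -34.9 kcal/mol.

Finally, set the two barriers side by side once more: the barrier in electronic energy above the separated molecules at B3LYP-D3(BJ)/def2-SVP in the gas phase for the bromo member, 17.6 kcal/mol, is lower than that for the hydrogen member, 20.1 kcal/mol.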